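The forecaster reasoned that the hydrogen on boron would carry hydridic character and that the hydrogen on nitrogen would be protic. It thought of boron as anionic and of nitrogen as positively charged in the adduct. The drawing behind that thought is `c1ccc(C[NH2+:1][BH3-:3])cc1.O=[C:6]=[O:9]>>c1ccc(C[NH:1][BH2:3])cc1.O=[CH:6][OH:9]`. As drawn, from left to right, this step is a transfer of two hydrogens from an amine borane to carbon dioxide. Partner A is `[BH3-:3][NH2+:1]Cc1ccccc1`, which bears N1, H3, B3 and H1, and partner B is `O=[C:6]=[O:9]`, which bears C6 and O9. Four bonds are drawn as changing: H1-O9 and H3-C6 form, while H1-N1 and B3-H3 break. C6-O9 is drawn double on the left and drops to a single bond on the right. The benzyl group on N1 bears none of these bonds.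

The forecaster reasoned that C6 would be the electrophilic site of partner B and would accept the hydride. It reasoned that O9 would be basic and would accept the proton. The forecaster pictured that the two transfers would run through a cyclic arrangement of B3, H3, C6, O9, H1 and N1. That arrangement was expected to spare the step a full separation of charge. The forecaster argued that partner B would be a poor hydride acceptor because its carbon would have to bend out of linearity and lose part of its cumulated double-bond stabilization. That cost should weigh on the barrier even in the cyclic arrangement. The forecaster judged that the H3-C6 contact would be partly formed at the transition state. It judged that the H1-O9 contact would be slightly shorter than the H3-C6 contact. The forecaster concluded that the transition state would sit near the middle of the path.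

Now the calculation, beginning with geometry. Take the new contact at carbon. The optimised transition state has an H3-C6 distance of 1.24 Å at the transition state. The forecast of 1.48 Å for H3-C6 is 0.24 Å longer than the calculated value. At the oxygen end of the other transfer, the calculation has an H1-O9 distance of 1.25 Å. The forecast of 1.40 Å for H1-O9 is 0.15 Å longer than the calculated value. The two bonds drawn as breaking begin the path with an H1-N1 distance of 1.02 Å at the reactant end of the path and a B3-H3 distance of 1.23 Å. At the saddle point they stand at an H1-N1 distance of 1.25 Å at the transition state and a B3-H3 distance of 1.54 Å.

Bond orders give a second view of the same four bonds. Bond orders are Wiberg bond orders in the IAO basis and charges are IAO charges, at B3LYP-D3(BJ)/def2-SVP. For the two new bonds, the bond order of H3-C6 at the transition state, 0.60, is larger than that of H1-O9, 0.40. For the two bonds drawn as breaking, the bond order of H1-N1 at the transition state, 0.47, is larger than that of B3-H3, 0.32. Two further bonds enter the computed picture: the transition state has a bond order of 1.37 for C6-O9 at the transition state and a bond order of 0.98 for B3-N1. Measured as progress, H3-C6 has covered 67% of the way to its product bond order, and H1-O9 has covered 49% of the way to its product bond order. On the breaking side, H1-N1 has covered 48% of the way to its product bond order, and B3-H3 has covered 67% of the way to its product bond order. On average the four forming and breaking bonds stand at 58% of their change in bond order. The blind forecast that the transition state would be central holds: the saddle point is central. Charge between the two partners comes next. Here partner A has given up 0.38 e of charge at the transition state, and partner B has taken up 0.38 e of charge at the transition state.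

The remaining question is the cost of reaching this structure. Unless something else is named, an energy here is an electronic energy at ωB97M-V/def2-TZVP on geometries from B3LYP-D3(BJ)/def2-SVP in the gas phase, and a barrier is counted from the complex of the two partners. Distortion and interaction divide that cost. The 45.4 kcal/mol of electronic energy to distort partner A, the 41.0 kcal/mol of electronic energy to distort partner B and the electronic interaction energy of -71.4 kcal/mol between them add up to the barrier of 15.0 kcal/mol in electronic energy above the separated molecules at B3LYP-D3(BJ)/def2-SVP in the gas phase. The electronic distortion energy of partner B at B3LYP-D3(BJ)/def2-SVP in the gas phase, 41.0 kcal/mol, is smaller than that of partner A, 45.4 kcal/mol. The ends of the path lie apart by a reaction energy of 5.4 kcal/mol in electronic energy between the minima at the two ends of the path at ωB97M-V/def2-TZVP//B3LYP-D3(BJ)/def2-SVP in the gas phase. Counted from the complex, the step has a barrier of 27.6 kcal/mol in electronic energy above the complex of the two partners at ωB97M-V/def2-TZVP//B3LYP-D3(BJ)/def2-SVP in the gas phase. The blind forecast of 26.0 kcal/mol for the barrier in electronic energy above the complex of the two partners at ωB97M-V/def2-TZVP//B3LYP-D3(BJ)/def2-SVP in the gas phase lies 1.6 kcal/mol under the calculated value and counts as a hit.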